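What could the forecaster see, and what was hidden from it? It saw the two drawn structures, the reactant `C[CH2:6][CH:4](C(N)[C:1](O)=[O:7])[OH:8]` and the product `C[CH2:6][C:1](O)(C(N)[CH:4]=[O:8])[OH:7]`, the list of bonds that change, and the level and medium. It saw no energy, no distance and no bond order.

What do the structures themselves say? In the reactant the ethyl group is attached through C6 to the carbinol carbon C4, which bears the hydroxyl group made of O8 and H8. C1 is the carbon of the carboxylic acid group and O7 is its doubly bonded oxygen. Between reactant and product C6-C1 forms and C4-C6 breaks, so the ethyl group changes its carbon. O7-H8 forms and O8-H8 breaks, so the proton changes its oxygen. C4-O8 rises to a double bond and C1-O7 drops to a single bond. The six atoms C6, C4, O8, H8, O7 and C1 make up the ring of the transition state.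

How did the forecaster reason toward a barrier? The forecaster pictured the ethyl group as carrying its bonding pair from one carbon to the other. It reasoned that a saturated carbon is a poor migrating group and that the carbon-carbon bond to be broken is strong. It thought that the receiving carbon should be deactivated by its own hydroxyl group. The forecaster judged that the amino group would give no real help. A demanding barrier was therefore expected.

How did it reason toward the look of the transition state? The forecaster judged the product to be less stable than the reactant, so it expected a saddle point that resembles the product. It expected C6-C1 to be long there but clearly developing. The proton was expected to stand stretched away from O8 and toward O7.

What geometry does the calculation give? The saddle point shows C6-C1 at 2.31 Å and O7-H8 at 1.05 Å and C4-C6 at 2.21 Å and O8-H8 at 1.49 Å at the transition state.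

How far has each bond changed there? A word on terms: by bond order is meant the Wiberg bond order in the IAO basis, by charge the IAO charge, at B3LYP-D3(BJ)/def2-SVP on the data set's geometries. On the two carbon-carbon bonds: C6-C1 has made 32% of its change in bond order at the transition state, and C4-C6 has made 62% of its change in bond order. On the two bonds to the proton: O7-H8 has made 76% of its change in bond order, and O8-H8 has made 78% of its change in bond order. For the four of them the calculation gives this mean: on average the four forming and breaking bonds stand at 62% of their change in bond order.

How high is the barrier? For the energies, the level is B3LYP-D3/TZVP in the gas phase and the energies are given in electronic energy, unless something else is named; a barrier is counted from the reactant as the data set optimised it on its own. The energies are the RGD1 data set's own, at B3LYP-D3/TZVP; the set assigned the saddle point to this reaction with a trained classifier and reports no path followed from it at a DFT level; bond orders and charges are ours, at B3LYP-D3(BJ)/def2-SVP on the data set's geometries. The calculation gives a 77.5 kcal/mol barrier in electronic energy at B3LYP-D3/TZVP in the gas phase (above the reactant as the data set optimised it on its own). Between the two sides it gives a reaction energy in electronic energy at B3LYP-D3/TZVP in the gas phase (between the molecules of the two sides, each as the data set optimised it on its own) that comes to 12.7 kcal/mol. For the way back it gives a reverse barrier in electronic energy at B3LYP-D3/TZVP in the gas phase (above the product as the data set optimised it on its own) that comes to 64.9 kcal/mol.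

What became of the forecast, item by item? On the barrier: the blind forecast of 58.0 kcal/mol for the barrier in electronic energy at B3LYP-D3/TZVP in the gas phase (above the reactant as the data set optimised it on its own) was 19.5 kcal/mol too low. On the new carbon-carbon bond: the blind forecast of 2.15 Å for C6-C1 at the transition state was 0.16 Å too short. On the bond from the proton to its old oxygen: the forecast of 1.20 Å for O8-H8 was 0.29 Å too short. On the position of the saddle point: the blind forecast that the transition state would be late holds: the saddle point is late.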